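Student: When the azide adds across the alkene carbons of the enamide, what does the ring closure look like along the way, and how high is the climb?

Tutor: Start with what the drawings show. The azide is `N#CC[N:8]=[N+:3]=[N-:4]`. Its three nitrogens stand in a row: N8, then N3, then N4 at the open end. N8 carries a methylene group, and that methylene carries a cyano group. N3 is drawn with a positive formal charge and N4 with a negative one. The alkene partner is `CC(=O)N[C:2](C)=[CH2:1]`. C1 is an unsubstituted methylene end. C2 bears a methyl group and the nitrogen of an acetamide group.

Now look at the product, `CC(=O)N[C@@:2]1(C)[N:4]=[N:3][N:8](CC#N)[CH2:1]1`. N8 is joined to C1 and N4 is joined to C2, so a ring has closed. Its members are C1, C2, N4, N3 and N8. In bond terms, N8-C1 forms and N4-C2 forms. C1-C2 drops to a single bond, and so does N8-N3. In the ring, C2 holds four different neighbours, so it has become a stereocentre. The cyanomethyl group stays on N8, and the methyl and acetamide groups stay on C2.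

That leaves the open questions. How do the two carbon-nitrogen contacts stand near the start of the stretch in which the bonds change? Where on that stretch does the transition state lie? How high is it? How does the ring look near the product end?

Two conventions come in here. On energies, barriers are counted from the complex of the two partners; unless something else is named they are given in electronic energy, in the gas phase, at B3LYP-D3(BJ)/def2-SVP. On bonding, the bond orders are of Wiberg's kind, in the IAO basis.

Walk in from the reactant end and watch the two gaps, one between N8 and C1, the other between N4 and C2. According to the calculation, at 2% of the stretch of the path in which the bonds change the electronic energy at B3LYP-D3(BJ)/def2-SVP in the gas phase is 13.6 kcal/mol above the complex of the two partners, with N8-C1 at 2.47 Å (bond order 0.06), N4-C2 at 2.61 Å (0.04).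

Next, the saddle point. The reacting atoms form a ring of five atoms there, and the transition state comes at 41% of the stretch of the path in which the bonds change. In addition, judged by how far the bond changes have come, the transition state is early. As for the course as a whole, the path has a single stage.

You also asked about the height. The top of this path stands as a 23.8 kcal/mol barrier in electronic energy above the complex of the two partners at B3LYP-D3(BJ)/def2-SVP in the gas phase. A second energy evaluation on the same geometries yields a 27.4 kcal/mol barrier in electronic energy above the complex of the two partners at ωB97M-V/def2-TZVP//B3LYP-D3(BJ)/def2-SVP in the gas phase.

For each new bond you can ask where its own change is at its midpoint. For one contact, N8-C1 reaches half of its change at 49% of the stretch of the path in which the bonds change. For the other, N4-C2 reaches half of its change at 54% of that stretch.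

Finally, pass over the top and look again at the same two distances, now on the product side. In the computed path, at 75% of the stretch of the path in which the bonds change the electronic energy at B3LYP-D3(BJ)/def2-SVP in the gas phase is 8.8 kcal/mol above the complex of the two partners, with N8-C1 at 1.73 Å (bond order 0.80), N4-C2 at 1.87 Å (0.68).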